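`C1C[C:5](=[CH2:3])[C:4]1=[CH2:8].C1COC([CH:1]=[O:6])O1`

What does putting a 1,3-dioxolan-2-yl group in place of an acetoxymethyl group on C1 do to the step in which an aldehyde adds across the diene `[CH2:8]=[C:4]1CC[C:5]1=[CH2:3]`?

The ring of six atoms in which the bonds change runs C1, C8, C4, C5, C3, O6, here for the 1,3-dioxolan-2-yl member: `C1C[C:5](=[CH2:3])[C:4]1=[CH2:8].C1COC([CH:1]=[O:6])O1>>C1COC([C@@H:1]2[CH2:8][C:4]3=[C:5](CC3)[CH2:3][O:6]2)O1`. The acetoxymethyl member has the same ring: `C1C[C:5](=[CH2:3])[C:4]1=[CH2:8].CC(=O)OC[CH:1]=[O:6]>>CC(=O)OC[C@H:1]1[CH2:8][C:4]2=[C:5](CC2)[CH2:3][O:6]1`. Two bonds form, C8-C1 and C3-O6, and both transition states are exo. The two aldehydes, `[O:6]=[CH:1]C1OCCO1` and `CC(=O)OC[CH:1]=[O:6]`, differ in one group, and that group sits directly on C1, an atom that takes on a new bond. In the 1,3-dioxolan-2-yl member C1 carries a five-membered ring with two oxygens; in the acetoxymethyl member it carries a methylene bonded to the ester oxygen.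

Three things are open. How high is the barrier in each member? How long are the two new bonds at each transition state? What charge sits on C1 there?

Unless the sentence names something else, read every energy as electronic energy at ωB97M-V/def2-TZVP on geometries from B3LYP-D3(BJ)/def2-SVP in the gas phase and every barrier as measured from the separated molecules. For the barrier itself, going from the acetoxymethyl member to the 1,3-dioxolan-2-yl member lowers the barrier in electronic energy above the separated molecules at ωB97M-V/def2-TZVP//B3LYP-D3(BJ)/def2-SVP in the gas phase by 5.8 kcal/mol, from 25.1 kcal/mol to 19.3 kcal/mol.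

Look now at the atom that carries the group, and at its new bond to a methylene end of the diene. The optimised structures show C8-C1 measuring 2.04 Å at the transition state of the acetoxymethyl member and C8-C1 measuring 2.01 Å at the transition state of the 1,3-dioxolan-2-yl member. Across the ring, O6 is the atom bonded to C1, and its new bond runs to C3, the other methylene end. Here the saddle points have C3-O6 measuring 2.02 Å at the transition state of the acetoxymethyl member and C3-O6 measuring 2.05 Å at the transition state of the 1,3-dioxolan-2-yl member.

Bond orders are Wiberg bond orders in the IAO basis and charges are IAO charges, at B3LYP-D3(BJ)/def2-SVP. The next question is what charge C1 carries at the saddle point. The charge on C1 at the transition state of the 1,3-dioxolan-2-yl member, 0.12 e, is more negative than that at the transition state of the acetoxymethyl member, 0.15 e. At the other atoms of the new bonds, the two members are about the same in the charge on C8, the charge on C3 and the charge on O6, all at the transition state.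

Where does the saddle point stand on the path? In the calculation, the transition state is central in both members.

The step ends in `C1COC([C@@H:1]2[CH2:8][C:4]3=[C:5](CC3)[CH2:3][O:6]2)O1` and `CC(=O)OC[C@H:1]1[CH2:8][C:4]2=[C:5](CC2)[CH2:3][O:6]1`. In these drawn products C4-C5 rises to a double bond, and C8-C4, C5-C3 and C1-O6 each drop to a single bond. As for the energy of the whole step, the reaction energy in electronic energy between the separate, relaxed molecules of the two sides at ωB97M-V/def2-TZVP//B3LYP-D3(BJ)/def2-SVP in the gas phase for the 1,3-dioxolan-2-yl member, -28.6 kcal/mol, is lower than that for the acetoxymethyl member, -24.2 kcal/mol.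

One comparison of the barriers remains: the barrier in electronic energy above the separated molecules at B3LYP-D3(BJ)/def2-SVP in the gas phase for the 1,3-dioxolan-2-yl member, 13.0 kcal/mol, is lower than that for the acetoxymethyl member, 19.1 kcal/mol.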